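`[CH:6]#[N+:7][S-:4].CS[CH:3]=[CH2:5]>>CS[C@@H:3]1[S:4][N:7]=[CH:6][CH2:5]1`

`Brc1ccc([C:6]#[N+:7][S-:4])cc1.CS[CH:3]=[CH2:5]>>CS[C@@H:3]1[S:4][N:7]=[C:6](c2ccc(Br)cc2)[CH2:5]1`

Taken from left to right as drawn, the one reaction is a 1,3-dipolar cycloaddition of a nitrile sulfide to an alkene and so is the other.

Both the hydrogen member and the 4-bromophenyl member take the same alkene as one of their two left-hand molecules: C3 bears a methylsulfanyl group and C5 is the methylene end. The other left-hand molecule is a nitrile sulfide, its chain running C6, N7, S4, with a formal positive charge on N7 and a formal negative charge on S4. On the right-hand side of each reaction stands one molecule, a five-membered ring of C3, S4, N7, C6 and C5, free of formal charges. Two bonds are new there: C6-C5 forms, joining the carbon end of the nitrile sulfide to the methylene end of the alkene, and S4-C3 forms, joining the sulfur end to the carbon bearing the methylsulfanyl group. No bond between labelled atoms is gone outright. C5-C3 drops to a single bond, and C6-N7, drawn triple on the left-hand side, is drawn double on the right-hand side. The one change from member to member is the group on C6: a hydrogen atom in the hydrogen member, a 4-bromophenyl group in the 4-bromophenyl member. On each side that group sits directly on C6, an atom whose bonds change. Its bromine lies further off, para on the benzene ring.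

Only the level changes; the reaction energies stay electronic and in the gas phase; for both members the reaction energy is taken between the separate, relaxed molecules of the two sides, right-hand side less left-hand side; at neither level is a structure relaxed again: reactants and products stand as optimised at B3LYP-D3(BJ)/def2-SVP; lower means more negative or less positive, and a lower member is named only where the two differ by more than 1.0 kcal/mol.

The reaction energies at B3LYP-D3(BJ)/def2-SVP are -48.3 kcal/mol (the hydrogen member) and -47.1 kcal/mol (the 4-bromophenyl member), so that the hydrogen member lies 1.2 kcal/mol lower.

The hydrogen member's reaction energy at B3LYP-D3(BJ)/def2-TZVP amounts to -45.4 kcal/mol, the 4-bromophenyl member's to -43.2 kcal/mol: a difference of 2.2 kcal/mol, and the hydrogen member lies lower.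

On paper, the 4-bromophenyl member's reaction forwards and the hydrogen member's backwards add up to an exchange, whose energy is the 4-bromophenyl member's reaction energy less the hydrogen member's.

The shifts from B3LYP-D3(BJ)/def2-SVP to B3LYP-D3(BJ)/def2-TZVP are +2.9 kcal/mol (the hydrogen member) and +3.9 kcal/mol (the 4-bromophenyl member); the difference between the two changes by 1.0 kcal/mol, from +1.2 kcal/mol to +2.2 kcal/mol.

From 621 reactions of this class 1,131 pairs were formed and counted: this change of level shifts a reaction energy by 3.6 kcal/mol and the difference within a pair by 0.5 kcal/mol, median sizes; in eight pairs out of ten the difference changes by at most 1.1 kcal/mol; 879 pairs can be ranked at B3LYP-D3(BJ)/def2-SVP, and at B3LYP-D3(BJ)/def2-TZVP the ranking is unchanged in 820, reversed in none and lost, as too close, in 59; this pair is part of that count.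

Looking ahead to the next pair of this class, take the difference at B3LYP-D3(BJ)/def2-TZVP to be its value at B3LYP-D3(BJ)/def2-SVP: within 1.1 kcal/mol of that value eight times out of ten; the ranking is kept in 820 of 879 ranked pairs; one reaction energy alone shifts by 3.6 kcal/mol in the median, at least double the 0.5 kcal/mol of a difference; what is measured is the change of level, not the error of either level.

The rule, applied to this pair, misses by 1.0 kcal/mol, within the 1.1 kcal/mol allowed; at B3LYP-D3(BJ)/def2-SVP as at B3LYP-D3(BJ)/def2-TZVP, the lower reaction energy belongs to the hydrogen member.

How often such an estimate holds was counted on some computed cases of the class; for further cases it may hold less often.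

For steps of this kind the more reliable ωB97M-V/def2-TZVP puts the reaction energy about 11 kcal/mol lower than B3LYP-D3(BJ)/def2-TZVP does.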